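`C[c:1]1[n:7][n:5][n:8](-c2ccc(C3CCC3)cc2)[n:3]1`

As drawn, the reacting ring bears two groups, a methyl group on the carbon C1 and an aryl group on the nitrogen N8, and the reaction is `C[c:1]1[n:7][n:5][n:8](-c2ccc(C3CCC3)cc2)[n:3]1>>C[C:1]#[N+:3][N-:8]c1ccc(C2CCC2)cc1.[N:7]#[N:5]`. The step drawn here, read from left to right, is a loss of dinitrogen from a 2,5-disubstituted tetrazole to a nitrile imine.

The reactant is a single neutral molecule, with no partner and no catalyst drawn beside it. Its tetrazole ring has five atoms, one carbon and four nitrogens. Within that ring, C1 is bonded to N7 and N3, N8 is bonded to N5 and N3, and N5 is bonded to N7. The aryl group on N8 is a phenyl ring with a cyclobutyl group at the para position, and this four-membered ring is drawn unchanged on both sides of the arrow. N3 stands between the two substituted ring atoms and bears no group of its own; N5 and N7 are also unsubstituted. Two ring bonds break in this step: C1-N7 and N8-N5. These bonds lie on either side of the N5 and N7 pair, so that pair leaves as one molecule, and C1, N3 and N8 remain as an open chain of three atoms. The N5-N7 bond is the triple bond of dinitrogen, `N#N`. The other product is `C[C:1]#[N+:3][N-:8]c1ccc(C2CCC2)cc1`, in which the tetrazole ring is gone and C1-N3 is a triple bond. There C1 bears the methyl group, N3 carries a formal positive charge, and N8 carries a formal negative charge along with its aryl group.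

Counted from the reactant at its lowest located minimum: electronic energies, gas phase, geometries from B3LYP-D3(BJ)/def2-SVP throughout. 39.4 kcal/mol at B3LYP/def2-SVP, 39.5 kcal/mol at B3LYP-D3(BJ)/def2-SVP: this step's barrier moves by +0.1 kcal/mol between the two. The 171 steps of its class computed alike show -0.1 kcal/mol in the median for that change, eight of ten between -0.6 kcal/mol and +0.2 kcal/mol: this step lies inside that span. A small median move, -0.1 kcal/mol: what counts on a next step of this class computed alike is the allowance, 0.5 kcal/mol around the barrier at B3LYP/def2-SVP with the median added: it held in eight of ten or more of these steps. This step's own sum, 39.3 kcal/mol, misses its barrier at B3LYP-D3(BJ)/def2-SVP by 0.2 kcal/mol: within the allowance; taken as it is, the barrier at B3LYP/def2-SVP misses that at B3LYP-D3(BJ)/def2-SVP by 0.1 kcal/mol; this step is itself among the 171 steps counted.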